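`CO[C:9](=[CH2:2])/[CH:7]=[C:3](/Cl)[CH3:1]`

Study notes, one step. C1 is a methyl carbon on C3, and C3 also carries the chlorine. C2 is a methylene end on C9, and C9 also carries the methoxy group. C7 is the single CH that links C3 and C9. The step as drawn: `CO[C:9](=[CH2:2])/[CH:7]=[C:3](/Cl)[CH3:1]>>CO/[C:9]([CH3:2])=[CH:7]/[C:3](Cl)=[CH2:1]`.

As drawn, from left to right, this step is a [1,5]-sigmatropic hydrogen shift.

So H1-C1 breaks and H1-C2 forms. C1-C3 and C7-C9 each rise to a double bond, while C3-C7 and C9-C2 each drop to a single bond.

The forecaster judged that the hydrogen had to span a long way on weak partial bonds. It expected the methoxy group to make C2 somewhat more basic. The chlorine should slightly acidify the hydrogens on C1. The forecaster reasoned that both effects would trim the barrier of a bare hydrocarbon a little. For the energy change, the two isomers were expected to lie close. The forecaster argued that more substitution at the oxygen-bearing alkene should help. Chlorine ending up on a terminal alkene should cost a little, which would leave the net change slightly downhill.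

Now the energies. What follows is electronic energy at ωB97M-V/def2-TZVP on geometries from B3LYP-D3(BJ)/def2-SVP in the gas phase, with each barrier counted from the reactant at its lowest located minimum, wherever nothing else is named.

The calculation gives a 39.2 kcal/mol barrier at ωB97M-V/def2-TZVP//B3LYP-D3(BJ)/def2-SVP in the gas phase, in electronic energy, above the reactant at its lowest located minimum. The blind forecast of 35.0 kcal/mol for the barrier in electronic energy above the reactant at its lowest located minimum at ωB97M-V/def2-TZVP//B3LYP-D3(BJ)/def2-SVP in the gas phase was 4.2 kcal/mol too low.

Next, the kinds of energy, one at a time. Adding the vibrational ground state brings a 36.3 kcal/mol barrier at ωB97M-V/def2-TZVP//B3LYP-D3(BJ)/def2-SVP in the gas phase, in electronic energy with zero-point energy, above the reactant at its lowest located minimum. Enthalpy comes with a 35.6 kcal/mol barrier at ωB97M-V/def2-TZVP//B3LYP-D3(BJ)/def2-SVP in the gas phase, in enthalpy, above the reactant at its lowest located minimum. Free energy brings a 37.3 kcal/mol barrier at ωB97M-V/def2-TZVP//B3LYP-D3(BJ)/def2-SVP in the gas phase, in free energy (harmonic, 1 atm), above the reactant at its lowest located minimum. Treating the low modes separately gives a 37.0 kcal/mol barrier at ωB97M-V/def2-TZVP//B3LYP-D3(BJ)/def2-SVP in the gas phase, in free energy (low modes after Grimme, 1 atm), above the reactant at its lowest located minimum.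

The standard state fixes the concentration to which a free energy refers, either a set gas pressure or a set molarity of dissolved substance. Switching it leaves a 37.3 kcal/mol barrier at ωB97M-V/def2-TZVP//B3LYP-D3(BJ)/def2-SVP in the gas phase, in free energy (harmonic, 1 M), above the reactant at its lowest located minimum. With the low-mode treatment, the switch leaves a 37.0 kcal/mol barrier at ωB97M-V/def2-TZVP//B3LYP-D3(BJ)/def2-SVP in the gas phase, in free energy (low modes after Grimme, 1 M), above the reactant at its lowest located minimum.

Then the level of theory. Level after level on the same structures (the saddle point and the minima on both sides, from B3LYP-D3(BJ)/def2-SVP), the barrier in electronic energy above the reactant at its lowest located minimum in the gas phase reads 35.9 kcal/mol at B3LYP-D3(BJ)/def2-SVP, 36.7 kcal/mol at B3LYP-D3(BJ)/6-31G(d), 36.9 kcal/mol at B3LYP-D3(BJ)/def2-TZVP, 38.5 kcal/mol at ωB97X-D/6-311+G(d,p) and 39.2 kcal/mol at ωB97M-V/def2-TZVP. Two shifts to keep on hand. Set against B3LYP-D3(BJ)/def2-SVP, B3LYP-D3(BJ)/6-31G(d)//B3LYP-D3(BJ)/def2-SVP moves the barrier, counted from the reactant at its lowest located minimum, by 0.8 kcal/mol: the two values count as about the same; both barriers are in electronic energy in the gas phase. Set against B3LYP-D3(BJ)/def2-SVP, ωB97X-D/6-311+G(d,p)//B3LYP-D3(BJ)/def2-SVP raises the barrier, counted from the reactant at its lowest located minimum, by 2.6 kcal/mol; both barriers are in electronic energy in the gas phase.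

Last, where the step leads. The path ends with a -4.2 kcal/mol reaction energy at B3LYP-D3(BJ)/def2-SVP in the gas phase, in electronic energy, between the minima at the two ends of the path. Its minima also show a -3.9 kcal/mol reaction energy at ωB97M-V/def2-TZVP//B3LYP-D3(BJ)/def2-SVP in the gas phase, in electronic energy, between the minima at the two ends of the path. The step also has a -0.1 kcal/mol reaction energy at ωB97M-V/def2-TZVP//B3LYP-D3(BJ)/def2-SVP in the gas phase, in electronic energy, between the reactant and the product, each at its lowest located minimum. The blind forecast of -2.0 kcal/mol for the reaction energy in electronic energy between the reactant and the product, each at its lowest located minimum at ωB97M-V/def2-TZVP//B3LYP-D3(BJ)/def2-SVP in the gas phase was 1.9 kcal/mol too low, which counts as a hit.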